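Student: If I look only at the structures of this step, how close can I get to its barrier and to its transition state?

Tutor: Let us follow somebody who tried exactly that. The forecaster's first thought was that these two molecules should not join evenly at both ends. Here is the reaction as drawn, so that you can follow along with the labels: `O=C1CC[N+:3](=[CH2:8])[N-:6]1.C[C:4]#[C:7]c1ccccn1>>C[C:4]1=[C:7](c2ccccn2)[CH2:8][N:3]2CCC(=O)[N:6]21`. As drawn, from left to right, this step is a 1,3-dipolar cycloaddition of an azomethine imine to an alkyne. Partner A is `[CH2:8]=[N+:3]1CCC(=O)[N-:6]1`, which bears N3, N6 and C8, and partner B is `C[C:4]#[C:7]c1ccccn1`, which bears C4 and C7.

Now read the drawing slowly. In partner A, the ring holds N3 and N6 side by side. C8 is a methylene end on N3, and a carbonyl carbon is bonded to N6. N3 bears the formal positive charge and N6 bears the formal negative charge. In partner B, a triple bond joins C4 and C7; C4 carries the methyl group and C7 carries the pyridyl ring. Pair up the ends and two bonds form, C8-C7 and N6-C4, while C8-N3 drops to a single bond and C7-C4 drops to a double bond.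

From there the forecaster went on to the electrons. The forecaster mistakenly reasoned that C8 would carry the largest occupied-orbital coefficient, which in an azomethine imine lies on the end nitrogen, here N6. It reasoned, again mistakenly, that the carbonyl group would make N6 the weaker nucleophile; even beside the carbonyl, N6 remains the nucleophilic end. The forecaster expected the pyridyl ring to draw electron density away from C7, and it expected the methyl group to push density onto C4, so it mistook C7 for the alkyne's electrophilic end, which with an acceptor ring on C7 is the far carbon, C4. From these mistaken premises the forecaster concluded that C8 should attack C7 as the leading interaction, with the N6-C4 bond lagging. At the saddle point, C8-C7 should therefore be clearly the shorter of the two, and N6-C4 should still be long. The forecaster argued that the carbonyl group would stabilise the dipole and that the alkyne would be only weakly activated. It reasoned that the methyl group would add some cost at the developing N6-C4 bond. From these points the forecaster inferred a figure for the barrier above the complex. The forecaster judged that the forming bonds would still be long and the alkyne only partly bent, and it concluded that the transition state should stand midway along the path.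

Keep those expectations in mind as we open the calculation. How long are the two new bonds at the saddle point? The optimised structure has a C8-C7 distance of 2.15 Å at the transition state. The forecast of 2.15 Å for C8-C7 was exactly right, which counts as a hit. The second new bond comes out with an N6-C4 distance of 2.37 Å. The forecast of 2.55 Å for N6-C4 was 0.18 Å too long. What do the same two bonds look like once the ring has closed? The path ends with a C8-C7 distance of 1.52 Å at the product end of the path and an N6-C4 distance of 1.39 Å.

How do the frontier orbitals of the two partners line up? On one side we have the HOMO of partner A at -6.2 eV at B3LYP-D3(BJ)/def2-SVP and the LUMO of partner A at -1.7 eV at B3LYP-D3(BJ)/def2-SVP. On the other side we have the HOMO of partner B at -6.5 eV at B3LYP-D3(BJ)/def2-SVP and the LUMO of partner B at -1.2 eV at B3LYP-D3(BJ)/def2-SVP. Across the pair, the gap from the HOMO of partner A to the LUMO of partner B at B3LYP-D3(BJ)/def2-SVP, 5.0 eV, and the gap from the HOMO of partner B to the LUMO of partner A at B3LYP-D3(BJ)/def2-SVP, 4.8 eV, are about the same.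

And how high is the climb? One convention first: unless something else is named, barriers are counted from the complex of the two partners and given in electronic energy, in the gas phase, at ωB97M-V/def2-TZVP//B3LYP-D3(BJ)/def2-SVP. Across the levels tried, the barrier in electronic energy above the complex of the two partners in the gas phase, always with the saddle point and the minima on both sides as optimised at B3LYP-D3(BJ)/def2-SVP, comes to 16.4 kcal/mol at B3LYP-D3(BJ)/def2-SVP, 16.9 kcal/mol at M06-2X/6-31G(d), 19.7 kcal/mol at ωB97X-D/6-311+G(d,p), 20.6 kcal/mol at ωB97X-D/def2-TZVP and 18.4 kcal/mol at ωB97M-V/def2-TZVP. The blind forecast of 18.0 kcal/mol for the barrier in electronic energy above the complex of the two partners at ωB97M-V/def2-TZVP//B3LYP-D3(BJ)/def2-SVP in the gas phase was 0.4 kcal/mol too low, which counts as a hit. For the step as a whole, the calculation arrives at a -50.0 kcal/mol reaction energy between the minima at the two ends of the path, in electronic energy at ωB97M-V/def2-TZVP//B3LYP-D3(BJ)/def2-SVP in the gas phase.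

That leaves one question, the look of the saddle point itself. Again a convention comes first: the charges are IAO charges and the bond orders are of Wiberg's kind, in the IAO basis, at B3LYP-D3(BJ)/def2-SVP. The two new bonds stand at a C8-C7 bond order of 0.34 at the transition state and an N6-C4 bond order of 0.22. Beside them we find a C8-N3 bond order of 1.40 and a C7-C4 bond order of 2.36. The structure has a single imaginary frequency of 318i cm-1. In that motion, C8-C7 makes up 71% of the stretching of the two forming bonds in the imaginary mode, and N6-C4 makes up 29% of the stretching of the two forming bonds in the imaginary mode. Along the path the bonds change in one stage, and along the path C8-C7 changes before N6-C4. Measured by bond order, C8-C7 has covered 34% of the way to its product bond order at the transition state, and N6-C4 has covered 20% of the way to its product bond order. On average the two forming bonds stand at 27% of their change in bond order. The blind forecast that the transition state would be central does not hold: this is an early transition state.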